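In the reactant `COC(=O)[C@@H:7]([CH3:1])[O:9][C:3](C(F)(F)F)=[O:2]`, the carbon C7 carries a methyl ester group, and the neighbouring C1 is a methyl carbon, the one that holds H1. The oxygen O9 on C7 belongs to a trifluoroacetate group, in which C3 bears a trifluoromethyl group and the carbonyl oxygen O2. The step as drawn is `COC(=O)[C@@H:7]([CH3:1])[O:9][C:3](C(F)(F)F)=[O:2]>>COC(=O)[CH:7]=[CH2:1].FC(F)(F)[C:3](=[O:9])[OH:2]`. As drawn, from left to right, this step is an ester pyrolysis (syn elimination of an acid from a carboxylic or carbonic ester). The reactant is the trifluoroacetate of methyl lactate, and C7 is its stereocentre. The product side holds two separate molecules, methyl acrylate `[CH2:1]=[CH:7]C(=O)OC` and trifluoroacetic acid `[O:9]=[C:3]([OH:2])C(F)(F)F`. Six atoms take part in the drawn changes: C1, C7, O9, C3, O2 and H1. The H1-C1 bond breaks, and the new H1-O2 bond forms. The C7-O9 bond breaks, which separates the two product molecules. C1-C7 rises to a double bond, with C1 as the methylene end of methyl acrylate, and the stereocentre at C7 is gone. In the acid, O9-C3 rises to a double bond and C3-O2 drops to a single bond. O9, the ester oxygen of the reactant, is the carbonyl oxygen of the acid, and O2, the carbonyl oxygen of the reactant, is its hydroxyl oxygen. In this class one molecule becomes two; each reaction energy is the difference between the separate, relaxed molecules of the two sides: what the product side has, less what the reactant side has; the geometries, the harmonic frequencies and the energies all come from one level, B3LYP-D3(BJ)/def2-SVP in the gas phase. A correction of -2.3 kcal/mol leads from this step's reaction energy of 20.0 kcal/mol in electronic energy to 17.7 kcal/mol with zero-point energy. Zero-point energy is what vibrations hold even at absolute zero; two molecules made from one have fewer vibrations together than the one had. Taking every class together, over 8,144 computed steps in which one molecule becomes two, none larger than 24 non-hydrogen atoms, the correction has a median of -3.8 kcal/mol, and four in five lie between -5.0 kcal/mol and -2.4 kcal/mol; where no class is known, take 3.8 kcal/mol off the electronic reaction energy and keep a margin of 1.4 kcal/mol. For the 226 steps counted in this class alone the correction has a median of -3.0 kcal/mol and spans -3.5 kcal/mol to -2.4 kcal/mol in four cases of five; this step lies over that range. Knowing the class sharpens the estimate: take 3.0 kcal/mol off the electronic reaction energy of a further step to reach the one with zero-point energy, margin 0.6 kcal/mol (how far that range reaches from its median); the two margins come from how far the corrections scatter; the error of the level itself is in neither. For this step the coarser estimate is 16.2 kcal/mol, the computed value 17.7 kcal/mol: 1.5 kcal/mol away, outside the coarser rule's margin of 1.4 kcal/mol. The class's rule on this step: 20.0 kcal/mol less 3.0 kcal/mol gives 17.0 kcal/mol, 0.7 kcal/mol from the computed 17.7 kcal/mol, outside the class's margin of 0.6 kcal/mol; of the two the class's rule lands nearer.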